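Notes to self on a chain of two computed steps. The first structure is `[H]/N=C1\O[C@@]1(C)CN`, with labels `[H]/N=[C:9]1\[O:3][C@@:8]1(C)[CH2:2][NH2:4]`. The drawing holds a three-membered ring of two carbons and one oxygen. The ring atoms are C9, O3 and C8. C9 carries an exocyclic imine nitrogen with one hydrogen on it. C8 carries a methyl group and the methylene carbon C2, and C2 carries the amino nitrogen N4. Read C9, C8, C2, N4 as a string of four atoms: N4 and C9 stand at its two tips and are unbonded in this drawing.

What the first step does to this: in step 1 C9-N4 forms and C9-C8 and N4-C2 break. The product is `[H]/N=C(/N)OC(=C)C`, labelled `[H]/N=[C:9](\[O:3][C:8](C)=[CH2:2])[NH2:4]`. I read the change off by listing neighbours. C9 in the reactant has the imine nitrogen, O3 and C8; in the product it has the imine nitrogen, O3 and N4. C8 in the reactant has O3, C9, the methyl carbon and C2; in the product it has O3, the methyl carbon and C2. C2 in the reactant has two hydrogens, C8 and N4; in the product it has two hydrogens and C8. C8-C2 rises to a double bond. The ring has opened, and O3 is the only link between C9 and C8 in the product. No hydrogen changes its partner between the two drawings.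

At the saddle point the reacting atoms C9, C8, C2 and N4 form a ring of four atoms. How long are the three changing bonds there? The optimised structure has 1.74 Å for C9-C8 and 1.81 Å for N4-C2 and 1.52 Å for C9-N4 at the saddle point of step 1. A definition that I need for what comes next: by bond order is meant the Wiberg bond order in the IAO basis, by charge the IAO charge, at B3LYP-D3(BJ)/def2-SVP on the data set's geometries. The forming bond comes with a bond order of 0.85 for C9-N4 at the saddle point of step 1, the two breaking ones with a bond order of 0.44 for C9-C8 and a bond order of 0.61 for N4-C2. The fourth side of that ring shows a bond order of 1.22 for C8-C2.

How high is this step? Conventions come in front of any energy.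

What is given here are electronic energies, without zero-point or thermal corrections, at B3LYP-D3/TZVP in the gas phase, and a barrier counts from the side before its step, each molecule optimised on its own. Energies: the RGD1 data set's own, at B3LYP-D3/TZVP; bond orders and charges: ours, at B3LYP-D3(BJ)/def2-SVP on its geometries; the set tied each saddle point to its reaction by a trained classifier and reports no path followed from any of them at a DFT level. The data set lists step 1 in the opposite direction: there the side told here as the reactant is listed as the product, and the barrier told here is counted from the data set's own energies of the saddle point and of that side.

Open for me: does each saddle point truly belong to the two sides drawn for it?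

The calculation finds a barrier of 59.9 kcal/mol for step 1. The energy balance comes out as a reaction energy of -24.1 kcal/mol for step 1. The way back has a reverse barrier of 84.0 kcal/mol for step 1.

Which of several like atoms carries a label into the next step is our convention, no finding; otherwise an atom keeps its label throughout.

The reactant of the second step is `[H]/N=[C:9](/[NH2:4])[O:3][C:8](=[CH2:2])C`. In it N4 is bonded to C9, C9 to O3 and O3 to C8. That is a string of four atoms too, with N4 and C8 at its tips, unbonded in the drawing. In step 2 C8-N4 forms and C8-O3 and C9-N4 break. The products are `C=C(C)N` and `N=C=O`, labelled `C[C:8](=[CH2:2])[NH2:4]` and `N=[C:9]=[O:3]`. One molecule has become two. Neighbours once more. C8 in the reactant has O3, the methyl carbon and C2; in the product it has N4, the methyl carbon and C2, and its double bond to the methylene end is drawn on both sides. C9 in the reactant has the imine nitrogen, N4 and O3; in the product it has that nitrogen and O3 alone. C9-O3 rises to a double bond. N4 carries two hydrogens in both drawings of this step, and the nitrogen on C9 carries one.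

At the saddle point the reacting atoms C8, O3, C9 and N4 form a ring of four atoms. The lengths in that ring are 1.85 Å for C8-N4 and 1.83 Å for C8-O3 and 1.47 Å for C9-N4 at the saddle point of step 2. The forming bond has a bond order of 0.53 for C8-N4, and the two breaking bonds have a bond order of 0.47 for C8-O3 and a bond order of 0.89 for C9-N4. The fourth side of that ring shows a bond order of 1.24 for C9-O3.

For the height, the computed value is a barrier of 56.4 kcal/mol for step 2. The balance of the step is a reaction energy of -4.5 kcal/mol for step 2. The way back has a reverse barrier of 60.9 kcal/mol for step 2.

From the first structure to the last, by the labels: C8-N4 is there at the end and was not at the start; C9-C8, N4-C2 and C8-O3 were there at the start and are not at the end; C9-N4 forms and breaks again on the way.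

Now the chain's energies as a whole.

This chain is our joining of separate entries of the data set: one entry's product is the next entry's reactant, and its energies in the two entries agree within 0.05 kcal/mol. Whether a molecule would take this road is not something that the numbers say.

Is there some other set of steps between these sides, with other saddle points? On the last side: the end of this chain lies 28.6 kcal/mol below the starting molecule. On the two barriers: judged by electronic energy, step 1 is the slowest step of this chain: its barrier, 59.9 kcal/mol, is the largest, and it is also the largest rise to any later saddle point. To place the second saddle point on the common scale: the product of step 1 lies 24.1 kcal/mol below the starting molecule; step 2's barrier is 56.4 kcal/mol; so its saddle point lies 32.3 kcal/mol above the starting molecule. And the top: the highest point of this chain is the saddle point of step 1, 59.9 kcal/mol above the starting molecule.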